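I start with what is drawn. The reactant is `F[C:8]([O:7][CH2:1][CH:3]=[CH2:9])=[CH2:6]`. C8 carries a fluorine, the ether oxygen O7 and a double bond to the methylene end C6. O7 is joined to the methylene carbon C1. C1 sits next to C3, and C3 is doubly bonded to the methylene end C9. I commit to the bond changes. C6-C9 forms. O7-C1 breaks. C8-O7 rises to a double bond, and so does C1-C3. C6-C8 drops to a single bond, and so does C3-C9. The six reacting atoms make a ring at the saddle point, in the boat shape. The product is `F[C:8](=[O:7])[CH2:6][CH2:9][CH:3]=[CH2:1]`, with the fluorine now on a carbonyl carbon.

What would one expect from the structures alone? The forecaster reasoned that trading a carbon-carbon double bond for a carbon-oxygen double bond should release energy. It thought the fluorine would add somewhat to that release. The forecaster expected the fluorine to ease the climb. It reasoned that the boat shape should cost extra over the chair, so that its guess for the barrier would include that penalty.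

Now I need an energy, and a convention for it: barriers are counted from the reactant at its lowest located minimum; unless something else is named they are given in electronic energy, in the gas phase, at ωB97M-V/def2-TZVP//B3LYP-D3(BJ)/def2-SVP. The calculation gives a barrier of 26.6 kcal/mol in electronic energy above the reactant at its lowest located minimum at ωB97M-V/def2-TZVP//B3LYP-D3(BJ)/def2-SVP in the gas phase. On the height of the climb, the blind forecast of 31.0 kcal/mol for the barrier in electronic energy above the reactant at its lowest located minimum at ωB97M-V/def2-TZVP//B3LYP-D3(BJ)/def2-SVP in the gas phase came out 4.4 kcal/mol too high. On the energy of the whole step, the blind forecast of -21.0 kcal/mol for the reaction energy in electronic energy between the separate, relaxed molecules of the two sides at ωB97M-V/def2-TZVP//B3LYP-D3(BJ)/def2-SVP in the gas phase came out 12.1 kcal/mol too high.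

Next question: which kind of energy do I mean? Zero-point energy is the vibrational energy that a molecule keeps even in its lowest vibrational state. With it included, going from electronic energy to electronic energy with zero-point energy lowers the barrier by 1.4 kcal/mol. One kind further, going from electronic energy to enthalpy lowers the barrier by 1.7 kcal/mol. Then comes the free energy, where going from electronic energy to free energy (harmonic, 1 atm) moves the barrier by 0.6 kcal/mol, which counts as about the same. With the other treatment of the low modes and the other standard state, the calculation gives a barrier of 25.8 kcal/mol in free energy (low modes after Grimme, 1 M) above the reactant at its lowest located minimum at ωB97M-V/def2-TZVP//B3LYP-D3(BJ)/def2-SVP in the gas phase.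

Last question: from where do I count? There is a second starting point, and from it the calculation gives a barrier of 25.9 kcal/mol in electronic energy above the minimum at the reactant end of the path at ωB97M-V/def2-TZVP//B3LYP-D3(BJ)/def2-SVP in the gas phase.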